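`C/[N:2]=[CH:1]/C.N/[CH:6]=[N:9]/O`

I start with the two partners as drawn. One partner joins C1 and N2 by a double bond. C1 carries a methyl group and a hydrogen, and N2 carries a methyl group. The other partner joins C6 and N9 by a double bond. C6 carries an amino group and a hydrogen, and N9 carries a hydroxyl group. I write the whole reaction down: `C/[N:2]=[CH:1]/C.N/[CH:6]=[N:9]/O>>C[N:2]1[C@H:6](N)[N:9](O)[C@@H:1]1C`.

Now I read the right-hand side. The amino group stays on C6 and the hydroxyl group stays on N9. Both methyl groups stay where they were. The product holds a four-membered ring. C1-N9 forms. N2-C6 forms. C1-N2 drops to a single bond. C6-N9 drops to a single bond. That settles the bookkeeping: two new bonds, two double bonds gone. At the saddle point, the reacting atoms form a ring of four atoms.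

The saddle point and the minima on both sides were optimised at B3LYP-D3(BJ)/def2-SVP. Every other level here is a single point on those optimised structures. I have three open questions. How high is the barrier for this ring closure? How far does the number differ from level to level? What does the dispersion term contribute?

I fix my convention now: what follows is electronic energy at B3LYP-D3(BJ)/def2-SVP in the gas phase wherever nothing else is named, with each barrier counted from the separated molecules. I take the geometry's own level as my reference. For this step the calculation has a 51.8 kcal/mol barrier in electronic energy above the separated molecules at B3LYP-D3(BJ)/def2-SVP in the gas phase.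

Next I strip the dispersion term away. This step then carries a 58.6 kcal/mol barrier in electronic energy above the separated molecules at B3LYP/def2-SVP//B3LYP-D3(BJ)/def2-SVP in the gas phase. I move to another functional and a triple-zeta basis set. Here the step shows a 54.6 kcal/mol barrier in electronic energy above the separated molecules at M06-2X/def2-TZVP//B3LYP-D3(BJ)/def2-SVP in the gas phase. I take one more functional on that basis set. The saddle point now stands at a 53.6 kcal/mol barrier in electronic energy above the separated molecules at ωB97M-V/def2-TZVP//B3LYP-D3(BJ)/def2-SVP in the gas phase.

That gives me all the barriers. Now I go through the differences, in the same order. I begin with the dispersion term alone. At B3LYP-D3(BJ)/def2-SVP, in electronic energy, the D3(BJ) dispersion term lowers the barrier, counted from the separated molecules, by 6.8 kcal/mol. I turn to the first of the two triple-zeta single points. Set against B3LYP-D3(BJ)/def2-SVP, M06-2X/def2-TZVP//B3LYP-D3(BJ)/def2-SVP raises the barrier, counted from the separated molecules, by 2.8 kcal/mol, both in electronic energy in the gas phase. One level remains. Set against B3LYP-D3(BJ)/def2-SVP, ωB97M-V/def2-TZVP//B3LYP-D3(BJ)/def2-SVP raises the barrier, counted from the separated molecules, by 1.8 kcal/mol, both in electronic energy in the gas phase.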